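`CCC[C:9]1=[CH:3][CH:1]=[CH:8][C:7](C)(C)[S:5]1>>CCC[C:9](/[CH:3]=[CH:1]\[CH:8]=[C:7](C)C)=[S:5]`

`CCO[C:9]1=[CH:3][CH:1]=[CH:8][C:7](C)(C)[S:5]1>>CCO[C:9](/[CH:3]=[CH:1]\[CH:8]=[C:7](C)C)=[S:5]`

Taken from left to right as drawn, each of the two reactions is a six-electron ring opening of a 2H-thiopyran, in which the bond from sulfur to the saturated ring carbon breaks, to an open-chain thiocarbonyl compound with a cis middle double bond.

Both the propyl member and the ethoxy member start from the same kind of six-membered ring, made of one sulfur atom and five carbon atoms, with two methyl groups on the saturated carbon. Read round the ring on the left-hand side, S5 is bonded to C7 and C9, C7 is bonded to C8, and the two double bonds are C8-C1 and C3-C9. On the right-hand side of each reaction the ring is gone and an open chain stands in its place, with S5 at one end and C7, bearing the two methyl groups, towards the other. S5-C7 breaks. S5-C9, C1-C3 and C7-C8 each rise to a double bond, while C8-C1 and C3-C9 each drop to a single bond. The one group that is changed stands on C9: a propyl group, attached through carbon, in the propyl member, and an ethoxy group, attached through oxygen, in the ethoxy member. On the left-hand side the group sits on a ring atom next to S5. On the right-hand side it sits on the thiocarbonyl carbon C9, an atom whose own bonds to S5 and C3 both change.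

Reactants and products keep the structures optimised at B3LYP-D3(BJ)/def2-SVP, at whichever level their energy is computed; lower means more negative or less positive, and a lower member is named only where the two differ by more than 1.0 kcal/mol; either member's reaction energy is a difference between the reactant and the product, each at its lowest located minimum: right-hand side less left-hand side; only the level changes; the reaction energies stay electronic and in the gas phase.

The propyl member has a reaction energy of 13.3 kcal/mol at B3LYP-D3(BJ)/def2-SVP, the ethoxy member one of -1.3 kcal/mol, so that the ethoxy member lies 14.6 kcal/mol lower.

At B3LYP-D3(BJ)/def2-TZVP the reaction energy of the propyl member is 13.0 kcal/mol and that of the ethoxy member -0.9 kcal/mol, so that the ethoxy member lies 13.9 kcal/mol lower.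

The difference, the ethoxy member's reaction energy less the propyl member's, is what a formal exchange would cost or give: the ethoxy member's reaction forwards together with the propyl member's backwards.

Between B3LYP-D3(BJ)/def2-SVP and B3LYP-D3(BJ)/def2-TZVP the shifts in reaction energy are -0.3 kcal/mol for the propyl member, +0.4 kcal/mol for the ethoxy member; the difference was -14.6 kcal/mol and becomes -13.9 kcal/mol: a change of 0.7 kcal/mol.

Within the class (263 counted pairs from 242 reactions), a pair's difference changes by a median of 0.4 kcal/mol, against 0.6 kcal/mol for a reaction energy alone, both as sizes; in eight pairs out of ten the change is 0.7 kcal/mol or less; a lower member can be named at B3LYP-D3(BJ)/def2-SVP in 222 pairs: at B3LYP-D3(BJ)/def2-TZVP the same member is lower in 216, the other in none, and the call is too close in 6; this pair is one of the pairs counted for the class.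

If a pair is a new one of this class, the difference at B3LYP-D3(BJ)/def2-SVP serves as the estimate at B3LYP-D3(BJ)/def2-TZVP, to within 0.7 kcal/mol eight times out of ten; the lower member stays the lower in 216 of 222 pairs that can be ranked; one reaction energy alone shifts by 0.6 kcal/mol in the median, more than the 0.4 kcal/mol of a difference but short of double; what is measured is the change of level, not the error of either level.

This pair's own difference changes by 0.7 kcal/mol between the two settings, within the rule's 0.7 kcal/mol; at B3LYP-D3(BJ)/def2-SVP as at B3LYP-D3(BJ)/def2-TZVP, the lower reaction energy belongs to the ethoxy member.

How often such an estimate holds was counted on some computed cases of the class; for further cases it may hold less often.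

B3LYP-D3(BJ)/def2-TZVP puts the reaction energies too low: on the same geometries ωB97M-V/def2-TZVP gives +20.0 kcal/mol for the propyl member and +5.5 kcal/mol for the ethoxy member. In electronic energy the step for the ethoxy member is therefore uphill, not downhill.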